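Start with the groups on and next to the reacting atoms, which you can read straight off the drawing: `O=c1o[cH:4][c:6](C(F)(F)F)[cH:9][cH:7]1.O=[N+]([O-])c1ccc([C:8]#[CH:5])cc1>>O=C1O[C@H:4]2[C:6](C(F)(F)F)=[CH:9][C@@H:7]1[C:8](c1ccc([N+](=O)[O-])cc1)=[CH:5]2`. As drawn, from left to right, this step is a Diels-Alder reaction of a 2-pyrone with an alkyne. The pyrone is a six-membered ring of five carbons and one oxygen, with a carbonyl group on the carbon beside that oxygen. What sits at its reacting carbons? C4 bears one hydrogen and stands next to the ring oxygen; C7 bears one hydrogen and stands next to the carbonyl carbon. The trifluoromethyl group sits on C6, the neighbour of C4, and C9, with one hydrogen, links C6 to C7. And the partner? It is a terminal alkyne on a benzene ring that has a nitro group para to the alkyne: C5 bears one hydrogen, and C8 bears the nitrophenyl ring. What is new on the product side? Two bonds form: C7-C8 joins the carbon beside the carbonyl group to the aryl-bearing alkyne carbon, and C4-C5 joins the carbon beside the ring oxygen to the alkyne carbon with the hydrogen. What is gone? No bond breaks outright as drawn. C6-C4 and C7-C9 drop to single bonds, C9-C6 rises to a double bond, and C8-C5, a triple bond in the alkyne, is a double bond in the product. The product is a bridged bicyclic lactone: a six-membered carbocycle spanned by a bridge of the ring oxygen and the carbonyl carbon. C4 and C7 are its bridgehead carbons, each bonded to one hydrogen and drawn as a stereocentre. The trifluoromethyl group stands on the alkene carbon C6, next to C4, and the nitrophenyl ring on the alkene carbon C8, next to C7.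

A reaction energy is the difference between the separate, relaxed molecules of the two sides; electronic energies in the gas phase are used throughout; both levels are run on one set of geometries, from B3LYP-D3(BJ)/def2-SVP. This step's reaction energy is -38.1 kcal/mol at B3LYP-D3(BJ)/def2-SVP and -31.4 kcal/mol at B3LYP-D3(BJ)/def2-TZVP, a shift of +6.7 kcal/mol. For this class (389 counted steps), shifts run from +6.3 kcal/mol to +8.0 kcal/mol in eight cases of ten, with a median of +7.0 kcal/mol; this step is among those counted and lies inside that span. On a further step of the class, the reaction energy at B3LYP-D3(BJ)/def2-TZVP is estimated as the one at B3LYP-D3(BJ)/def2-SVP plus 7.0 kcal/mol, usually to within 1.0 kcal/mol (how far that span reaches from its median); it is the shift's spread that the margin measures: how near either level comes to the true value is another matter. This step by the rule: -38.1 kcal/mol plus 7.0 kcal/mol comes to -31.1 kcal/mol; the value computed at B3LYP-D3(BJ)/def2-TZVP is -31.4 kcal/mol, a gap of 0.3 kcal/mol, inside the margin.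

How often such an estimate holds was counted on some computed cases of the class; for further cases it may hold less often.

This step's reaction energy is better taken from ωB97M-V/def2-TZVP, which on the same geometries gives -40.1 kcal/mol.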